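How high is the barrier of this reaction, and which of its many numbers do I quote?

Begin with the drawing: `CO[c:4]1[cH:2][cH:7][cH:9]c(=O)[o:6]1.CO[C:5]#[CH:8]>>CO[C@@:4]12[CH:2]=[CH:7][C@@H:9](C(=O)[O:6]1)[CH:8]=[C:5]2OC`. In the ring molecule, C4 carries a methoxy group and is bonded to the ring oxygen O6, while C9 stands next to the ring carbonyl carbon. In the other molecule, C5 carries a methoxy group and C8 is the end of the triple bond, with its hydrogen. Two bonds form, C9-C8 and C4-C5.

The step drawn here, read from left to right, is a Diels-Alder reaction of a 2-pyrone with an alkyne.

Now think about what the structures promise. The forecaster reasoned that the ring carbonyl would draw density toward C9 and that the methoxy group of the alkyne would push density toward C8. It reasoned, mistakenly, that the methoxy group on C4 would weaken this polarisation; as a pi donor, that group in fact pushes more density toward C9. The forecaster concluded that the stiff alkyne and the lost delocalisation of the ring would add to the climb. It thought that the two new sigma bonds would make the step clearly downhill, and that the lost delocalisation and the bridged framework would trim the gain.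

One saddle point can carry several correct numbers, and we will take them in turn. Let us fix the terms first: unless something else is named, an energy here is an electronic energy at ωB97M-V/def2-TZVP on geometries from B3LYP-D3(BJ)/def2-SVP in the gas phase, and a barrier is counted from the separated molecules.

For the bare electronic energy, the calculation finds a 22.9 kcal/mol barrier in electronic energy above the separated molecules at ωB97M-V/def2-TZVP//B3LYP-D3(BJ)/def2-SVP in the gas phase. The blind forecast of 27.0 kcal/mol for the barrier in electronic energy above the separated molecules at ωB97M-V/def2-TZVP//B3LYP-D3(BJ)/def2-SVP in the gas phase came out 4.1 kcal/mol too high.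

With zero-point energy included, the same saddle point carries a 23.7 kcal/mol barrier in electronic energy with zero-point energy above the separated molecules at ωB97M-V/def2-TZVP//B3LYP-D3(BJ)/def2-SVP in the gas phase. Enthalpy is the next kind, and for it you quote a 23.1 kcal/mol barrier in enthalpy above the separated molecules at ωB97M-V/def2-TZVP//B3LYP-D3(BJ)/def2-SVP in the gas phase. Free energy comes next, with a 36.9 kcal/mol barrier in free energy (harmonic, 1 atm) above the separated molecules at ωB97M-V/def2-TZVP//B3LYP-D3(BJ)/def2-SVP in the gas phase. Low modes treated after Grimme give a 37.2 kcal/mol barrier in free energy (low modes after Grimme, 1 atm) above the separated molecules at ωB97M-V/def2-TZVP//B3LYP-D3(BJ)/def2-SVP in the gas phase.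

The last choice is the standard state: the fixed concentration of each dissolved species to which a free energy refers. The harmonic treatment then gives a 35.0 kcal/mol barrier in free energy (harmonic, 1 M) above the separated molecules at ωB97M-V/def2-TZVP//B3LYP-D3(BJ)/def2-SVP in the gas phase. Low modes after Grimme give a 35.3 kcal/mol barrier in free energy (low modes after Grimme, 1 M) above the separated molecules at ωB97M-V/def2-TZVP//B3LYP-D3(BJ)/def2-SVP in the gas phase.

Where does the step lead?

The step delivers a reaction energy of -38.7 kcal/mol in electronic energy between the minima at the two ends of the path at ωB97M-V/def2-TZVP//B3LYP-D3(BJ)/def2-SVP in the gas phase. It also has a reaction energy of -32.9 kcal/mol in electronic energy between the minima at the two ends of the path at B3LYP-D3(BJ)/def2-SVP in the gas phase. It has a reaction energy of -43.9 kcal/mol in electronic energy between the separate, relaxed molecules of the two sides at ωB97M-V/def2-TZVP//B3LYP-D3(BJ)/def2-SVP in the gas phase. The blind forecast of -28.0 kcal/mol for the reaction energy in electronic energy between the separate, relaxed molecules of the two sides at ωB97M-V/def2-TZVP//B3LYP-D3(BJ)/def2-SVP in the gas phase came out 15.9 kcal/mol too high.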